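I start with the drawn structures. The diene is `C=CC(=C)C`, with labels `C[C:2]([CH:4]=[CH2:8])=[CH2:6]`. C2 carries a methyl group; C6 and C8 are its two methylene ends. The other partner is `C=C1CCOC1=O`, with labels `O=C1OCC[C:3]1=[CH2:1]`. C1 is a methylene end outside the lactone ring. C3 is a ring atom and sits next to the lactone carbonyl carbon.

Now the bonds. C8-C1 forms. C6-C3 forms. C4-C2 rises to a double bond. C8-C4 drops to a single bond, C2-C6 drops to a single bond, C1-C3 drops to a single bond. The reacting atoms form a ring of six atoms at the endo transition state. In the product `C[C:2]1=[CH:4][CH2:8][CH2:1][C@@:3]2(CCOC2=O)[CH2:6]1` C3 belongs to both rings.

How high is the climb? The forecaster reasoned that the lactone alkene is a moderately activated partner and that the diene is reasonably nucleophilic. It thought that the diene pays something to reach its reactive shape, and that the new quaternary centre at C3 adds to the cost. For the reaction energy the forecaster reasoned that two pi bonds are traded for two sigma bonds. It expected the quaternary centre and the lost conjugation of carbonyl and alkene to trim the release.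

I fix my convention: barriers are counted from the separated molecules; unless something else is named they are given in electronic energy, in the gas phase, at ωB97M-V/def2-TZVP//B3LYP-D3(BJ)/def2-SVP. For this saddle point I get a barrier of 18.0 kcal/mol in electronic energy above the separated molecules at ωB97M-V/def2-TZVP//B3LYP-D3(BJ)/def2-SVP in the gas phase. The climb: the blind forecast of 18.0 kcal/mol for the barrier in electronic energy above the separated molecules at ωB97M-V/def2-TZVP//B3LYP-D3(BJ)/def2-SVP in the gas phase came out exactly right, which counts as a hit. The product side shows a -48.5 kcal/mol reaction energy in electronic energy between the separate, relaxed molecules of the two sides at ωB97M-V/def2-TZVP//B3LYP-D3(BJ)/def2-SVP in the gas phase. The blind forecast of -37.0 kcal/mol for the reaction energy in electronic energy between the separate, relaxed molecules of the two sides at ωB97M-V/def2-TZVP//B3LYP-D3(BJ)/def2-SVP in the gas phase came out 11.5 kcal/mol too high.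

Next I change the kind of energy, step by step. With zero-point energy, going from electronic energy to electronic energy with zero-point energy at B3LYP-D3(BJ)/def2-SVP in the gas phase raises the barrier, counted from the separated molecules, by 1.5 kcal/mol. As for enthalpy, going from electronic energy to enthalpy at B3LYP-D3(BJ)/def2-SVP in the gas phase moves the barrier, counted from the separated molecules, by 0.8 kcal/mol, which counts as about the same. The free energy of activation is the free energy of the transition state minus that of the chosen starting point, thermal and entropic terms included. Here going from electronic energy to free energy (harmonic, 1 atm) at B3LYP-D3(BJ)/def2-SVP in the gas phase raises the barrier, counted from the separated molecules, by 14.8 kcal/mol. I move to the other standard state and find a barrier of 30.9 kcal/mol in free energy (harmonic, 1 M) above the separated molecules at ωB97M-V/def2-TZVP//B3LYP-D3(BJ)/def2-SVP in the gas phase. Treating the low modes after Grimme leaves me with a barrier of 31.3 kcal/mol in free energy (low modes after Grimme, 1 M) above the separated molecules at ωB97M-V/def2-TZVP//B3LYP-D3(BJ)/def2-SVP in the gas phase.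

Last, the starting point of the count. The two partners can form a complex, and from there the saddle point has a barrier of 21.8 kcal/mol in electronic energy above the complex of the two partners at ωB97M-V/def2-TZVP//B3LYP-D3(BJ)/def2-SVP in the gas phase. On the geometry level itself, counted from the complex of the two partners the barrier in electronic energy at B3LYP-D3(BJ)/def2-SVP in the gas phase is 5.2 kcal/mol higher than counted from the separated molecules. One caution: in a basis of this size each partner borrows the other's basis functions once the two are close, which lowers the complex and the transition state by a few kcal/mol against the separated molecules (basis-set superposition).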